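I start where the forecaster started. It saw the structures and the bonds that change. It saw no number of the calculation. Here is the step as drawn: `C[C:8](C)([CH:6]=[CH2:10])[O:3][c:9]1c(C(N)=O)cc[c:7](-c2cnccc2)[cH:1]1>>C[C:8](=[CH:6][CH2:10][C@H:1]1[C:7](=CC=C(C(=O)N)[C:9]1=[O:3])c1cnccc1)C`. I read the reactant. O3 joins ring carbon C9 to C8. C8 bears two methyl groups and the vinyl group made of C6 and C10. C1 is a ring carbon with a hydrogen, next to C9. The plan is plain: C10-C1 forms and C8-O3 breaks. In the product C9 bears O3 as a carbonyl oxygen, and C1 bears the new chain. C6-C8 becomes double, and C10-C6 turns into a single bond.

The step is a Claisen rearrangement of an allyl aryl ether.

What did the forecaster make of this? The forecaster reasoned that the barrier must pay for the ring's change into a dienone. The forecaster thought that the two methyl groups on C8 would weaken the carbon-oxygen bond. It expected the tertiary centre to carry positive character on the allyl fragment, and that should lower the barrier. It reasoned that the amide group would make the aryloxy fragment a better acceptor of charge. It expected a contact between the amide nitrogen-hydrogen and O3 to give further help. From these reasons the forecaster guessed a figure for the barrier. For the geometry, the forecaster expected a transition state with C8-O3 stretched. It reasoned that the tertiary centre would let go early. It guessed that the forming C10-C1 bond would be long as well.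

I turn to the calculation. The source of both energies and geometries is OrbMol v2 (a neural network potential). The measure is gas-phase electronic energy, from the path's first minimum, if nothing else is said.

How large is the barrier? The computation shows a 31.1 kcal/mol barrier. The blind forecast of 30.5 kcal/mol for the barrier lies 0.6 kcal/mol under the calculated value. For the step as a whole I note a reaction energy of 5.8 kcal/mol, from start to end of the path. The path was traced from a single starting conformer.

How far have the bonds changed at the saddle point? Bond orders are Wiberg values, from GFN2-xTB. The two bonds drawn as forming and breaking come in with a C10-C1 bond order of 0.31 at the saddle and a C8-O3 bond order of 0.24. Around the ring, I read a C9-C1 bond order of 1.20 and a C1-C7 bond order of 1.26. For O3 and C9, I find an O3-C9 bond order of 1.43. In the chain, I find a C6-C8 bond order of 1.40 and a C10-C6 bond order of 1.50.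

Next come the lengths. The reactant has C8-O3 at 1.46 Å at the path's start. The saddle point has C8-O3 of length 2.18 Å at the saddle point. The forecast of 2.40 Å for C8-O3 is 0.22 Å longer than the calculated value. I take the other bond now. The product has C10-C1 at 1.57 Å at the product end. The saddle point has C10-C1 measuring 2.22 Å in the transition state. The forecast of 2.45 Å for C10-C1 is 0.23 Å longer than the calculated value. The potential aims to copy ωB97M-V with def2-TZVPD. To agree with DFT on similar steps, the energy of the saddle point was lowered by three tenths of a kcal/mol.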